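The question: in the step `CC[C:9]1=[C:7](C)[C@:10]2(C)[N:11]=[N:8][C@H:5]1[N:1]=[N:4]2>>CC[c:9]1[cH:5][n:8][n:11][c:10](C)[c:7]1C.[N:1]#[N:4]`, which bonds change, in what sequence do they change, and how high is the barrier?

C10 carries a methyl group and is bonded to C7, N11 and N4. C5 carries a hydrogen and is bonded to C9, N8 and N1. Next to these two bridgehead carbons stand C7, with a methyl group, and C9, with an ethyl group, and C7 and C9 share a double bond. N8 and N11 share a second double bond, and N1 and N4 a third. Two bonds break as drawn, C10-N4 and N1-C5. C5, C7, C9, C10, N8 and N11 stay joined in the ring of `CCc1cnnc(C)c1C`, and N1 and N4 leave as `N#N`.

As drawn, from left to right, this step is a retro-Diels-Alder loss of dinitrogen from the bicyclic adduct of an azine and an alkyne.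

The forecaster judged the driving force to be enormous, with dinitrogen released and the cage opened. The forecaster reasoned that the barrier should be low and that the transition state should come early. The forecaster expected C10-N4 to change before N1-C5, with the methyl-bearing C10 better able to carry developing electron deficiency. The forecaster expected the path to run in one stage, with no intermediate.

Now the path itself. Energies are given in electronic energy at B3LYP-D3(BJ)/def2-SVP in the gas phase and a barrier is counted from the minimum at the reactant end of the path, unless something else is named. For the bonds, the bond orders are of Wiberg's kind, in the IAO basis.

Where does the transition state lie? The transition state comes at 15% of the stretch of the path in which the bonds change. The atoms to watch are those of C10-N4 and N1-C5: 15% into the stretch of the path in which the bonds change, the electronic energy at B3LYP-D3(BJ)/def2-SVP in the gas phase stands at 1.4 kcal/mol above the minimum at the reactant end of the path; C10-N4 is 1.70 Å long (bond order 0.68), N1-C5 is 1.68 Å long (0.71). On the position of the saddle point: the blind forecast that the transition state would be early holds: the two breaking bonds have made 24% of their change in bond order at the transition state, on average: by that measure (under 40% early, over 60% late) it is early; where it lies on the way, in per cent of the stretch, is another measure.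

Do C10-N4 and N1-C5 change together or one after the other? The blind forecast that C10-N4 would change before N1-C5 along the path does not hold: along the path C10-N4 and N1-C5 change together. In the calculation, C10-N4 has made half of its change by 32% of the stretch of the path in which the bonds change, and N1-C5 has made half of its change by 33% of that stretch. The blind forecast that the path would run in one stage holds: along the path the bonds change in one stage.

How high is the barrier? With the energies recomputed, the step has a barrier of 2.4 kcal/mol in electronic energy above the minimum at the reactant end of the path at ωB97M-V/def2-TZVP//B3LYP-D3(BJ)/def2-SVP in the gas phase. The path itself has a barrier of 1.4 kcal/mol in electronic energy above the minimum at the reactant end of the path at B3LYP-D3(BJ)/def2-SVP in the gas phase. The blind forecast of 9.0 kcal/mol for the barrier in electronic energy above the minimum at the reactant end of the path at B3LYP-D3(BJ)/def2-SVP in the gas phase proved 7.6 kcal/mol too high.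

Next, C10-N4 and N1-C5 once more: 100% into the stretch of the path in which the bonds change, the electronic energy at B3LYP-D3(BJ)/def2-SVP in the gas phase stands at 44.4 kcal/mol below the minimum at the reactant end of the path; C10-N4 is 2.43 Å long (bond order 0.05), N1-C5 is 2.48 Å long (0.05). At 100% of that stretch the path is not yet at its end: the energy there lies 17.7 kcal/mol above the minimum at the product end of the path. The calculation gives the step a reaction energy that comes to -62.1 kcal/mol in electronic energy between the minima at the two ends of the path at B3LYP-D3(BJ)/def2-SVP in the gas phase.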